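The bonds to make and break can be read off `CC(C)(C)[C:3]#[N+:9][CH-:7]/[CH:1]=[CH:8]/C>>CC(C)(C)[C:3]1=[N:9][CH:7]=[CH:1][C@@H:8]1C`: C3-C8 has to be made, and no pair of atoms joined on the left comes apart on the right. The step drawn here, read from left to right, is a 1,5-electrocyclisation of a C-vinyl nitrile ylide. The reactant is an open chain. At one end, C3 carries a tert-butyl group and is triply bonded to N9, which bears a formal plus charge. N9 is singly bonded to C7, a carbon with one hydrogen and a formal minus charge. C7 is singly bonded to C1, and C1 is doubly bonded to C8, with that double bond drawn trans. C8 carries a methyl group and one hydrogen at the far end of the chain. The product is a five-membered ring with one nitrogen and no formal charge. The new bond C3-C8 closes it by joining the two ends of the chain. C1-C8 drops to a single bond, and C7-C1 rises to a double bond. The triple bond between carbon and nitrogen on the left is a double bond on the right, from C3 to N9. C8 now has four different neighbours, namely C1, C3, the methyl group and a hydrogen, and it is drawn as one mirror-image form. The energies are electronic, in the gas phase; by reaction energy is meant the difference between the reactant and the product, each at its lowest located minimum; the two levels differ in how the energy is computed, not in the structures: the geometries are those of B3LYP-D3(BJ)/def2-SVP. The reaction energy of this step is -42.4 kcal/mol at M06-2X/def2-TZVP, -46.6 kcal/mol at ωB97M-V/def2-TZVP; that is a shift of -4.2 kcal/mol. In this class, with 145 steps counted, shifts run from -4.3 kcal/mol to -3.1 kcal/mol in eight cases of ten, with a median of -3.9 kcal/mol; among those counted, this step lies inside that span. For a further step of this class, its reaction energy at M06-2X/def2-TZVP less 3.9 kcal/mol stands for the one at ωB97M-V/def2-TZVP, with a margin of 0.8 kcal/mol, as far as that span reaches from the median; the margin is on the shift between the two levels alone, not on how accurate either level is. This step by the rule: -42.4 kcal/mol less 3.9 kcal/mol comes to -46.3 kcal/mol, where ωB97M-V/def2-TZVP gives -46.6 kcal/mol; the difference, 0.3 kcal/mol, is inside the margin; the rule aside, 4.2 kcal/mol separates the value at M06-2X/def2-TZVP from the value at ωB97M-V/def2-TZVP.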